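In `C[BH-:6](C)/[O+:7]=[CH:9]/c1ccc(F)cc1>>C[B:6](C)[O:7][CH2:9]c1ccc(F)cc1` the bond H6-C9 forms. The bond B6-H6 breaks in the same step. The step drawn here, read from left to right, is a hydride shift from boron to carbon in the Lewis adduct of a borane and a carbonyl compound. The reactant `C[BH-:6](C)/[O+:7]=[CH:9]/c1ccc(F)cc1` joins dimethylborane and para-fluorobenzaldehyde through B6-O7, and the product is `C[B:6](C)[O:7][CH2:9]c1ccc(F)cc1`. The boron atom B6 carries four substituents as drawn: two methyl groups, the hydrogen H6 and O7. It bears a formal negative charge. O7 bears a formal positive charge and has two neighbours, B6 and C9, with a double bond to C9. The two formal charges stand on neighbouring atoms, and the adduct as drawn is neutral overall. C9 is the carbonyl carbon. It carries one hydrogen of its own, which has no label and takes no part in the bond changes, and the aryl ring, a benzene ring with fluorine para to the attachment at C9. B6 and C9 are both bonded to O7 and not to each other, so H6 shifts between the two neighbours of O7. The methyl groups and the fluorinated ring are drawn alike on both sides of the arrow. In the product, a neutral borinic ester, C9-O7 drops to a single bond and both formal charges are gone. C9 now bears two hydrogens, O7 and the aryl ring, and B6 bears two methyl groups and O7.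
Geometries from B3LYP-D3(BJ)/def2-SVP; on them electronic energies in the gas phase, barriers from the reactant at its lowest located minimum. 14.6 kcal/mol at B3LYP/def2-SVP, 13.0 kcal/mol at B3LYP-D3(BJ)/def2-SVP: this step's barrier moves by -1.6 kcal/mol between the two. In its class, 151 steps computed alike, the same change comes to -1.0 kcal/mol in the median and to between -1.8 kcal/mol and -0.5 kcal/mol in eight of ten: this step lies inside that span. A next step of this class computed alike: its barrier at B3LYP/def2-SVP plus the class's median, give or take 0.8 kcal/mol, is what to expect at B3LYP-D3(BJ)/def2-SVP: it held in eight of ten or more of these steps. On this step itself 14.6 kcal/mol with the median added gives 13.6 kcal/mol, 0.6 kcal/mol from the 13.0 kcal/mol at B3LYP-D3(BJ)/def2-SVP: within that allowance; taken as it is, the barrier at B3LYP/def2-SVP misses that at B3LYP-D3(BJ)/def2-SVP by 1.6 kcal/mol; this step is itself among the 151 steps counted.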